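`CC(C)/[CH:2]=[S+:8]/[O-:5].C[Si](C)(C)[C:3]#[CH:4]>>CC(C)[C@H:2]1[S:8][O:5][CH:4]=[C:3]1[Si](C)(C)C`

`CC(C)/[CH:2]=[S+:8]/[O-:5].N#Cc1cccc([C:3]#[CH:4])c1>>CC(C)[C@H:2]1[S:8][O:5][CH:4]=[C:3]1c1cccc(C#N)c1`

The pair shown is made of two reactions of a single class: from left to right as drawn, a 1,3-dipolar cycloaddition of a sulfine (a thiocarbonyl oxide) to an alkyne each time.

Both the trimethylsilyl member and the 3-cyanophenyl member start from the same sulfine, and both build the same kind of ring from it. In that sulfine an isopropyl group and a hydrogen stand on C2, C2 is doubly bonded to S8, and S8 carries O5; S8 bears a positive formal charge and O5 a negative one. Beside it on the left-hand side stands a terminal alkyne, with a triple bond C3-C4 and a hydrogen on C4. The right-hand side holds a single molecule, a five-membered ring running through C2, S8, O5, C4 and C3 and back to C2. Its new bonds are C2-C3 and O5-C4. C2-S8 drops to a single bond, and C3-C4 is a double bond on the right-hand side. The formal charges on S8 and O5 are gone. The drawing shows no pair of bonded atoms parted. The one group that differs stands on C3. In the trimethylsilyl member it is a trimethylsilyl group, bonded to C3 through silicon; in the 3-cyanophenyl member it is a 3-cyanophenyl group, bonded to C3 through a carbon of the benzene ring, with the cyano group further off, in the meta position to that carbon. On each side the group sits directly on an atom whose bonds change: on the left-hand side on the alkyne carbon C3, on the right-hand side on the ring atom C3, next to C2 and C4.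

A reaction energy is, for both members, the difference between the separate, relaxed molecules of the two sides, left-hand side subtracted from right-hand side; lower means more negative or less positive, and a lower member is named only where the two differ by more than 1.0 kcal/mol; the level B3LYP-D3(BJ)/def2-SVP and the gas phase are common to the four reaction energies; structures are not part of the comparison: reactants and products are those of B3LYP-D3(BJ)/def2-SVP, and so are the harmonic frequencies; in the free energies the temperature is 298.15 K and each molecule is an ideal gas at 1 atm; two molecules end as one in both reactions: translation and rotation are given up for vibration, a loss of entropy that the free energy counts and the electronic energy does not.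

For the reaction energy in electronic energy the calculation returns -62.8 kcal/mol for the trimethylsilyl member and -66.7 kcal/mol for the 3-cyanophenyl member, so that the 3-cyanophenyl member lies 3.9 kcal/mol lower.

The trimethylsilyl member's reaction energy in free energy amounts to -44.9 kcal/mol, the 3-cyanophenyl member's to -48.5 kcal/mol; the two differ by 3.6 kcal/mol, with the 3-cyanophenyl member the lower.

Subtracting the trimethylsilyl member's reaction energy from the 3-cyanophenyl member's gives the energy of a formal exchange: the 3-cyanophenyl member's reaction forwards, the trimethylsilyl member's backwards.

On going from electronic energy to free energy the reaction energy of the trimethylsilyl member shifts by +17.9 kcal/mol, the one of the 3-cyanophenyl member by +18.2 kcal/mol; the difference was -3.9 kcal/mol and becomes -3.6 kcal/mol: a change of 0.3 kcal/mol.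

For 566 pairs from 461 reactions of the class, the median shift of a reaction energy is 17.2 kcal/mol in size, the median change of a difference 0.6 kcal/mol; eight in ten differences change by 1.0 kcal/mol or less; 435 pairs can be ranked in electronic energy, and in free energy the ranking is unchanged in 403, reversed in none and lost, as too close, in 32; this pair was itself counted.

In the case of one more pair from this class, take the difference in free energy to be its value in electronic energy: within 1.0 kcal/mol of that value eight times out of ten; of the 435 ranked pairs the ranking survives in 403; for a single reaction energy the median shift is 17.2 kcal/mol, two times the difference's 0.6 kcal/mol or more; agreement between the two settings is counted; the accuracy of the harmonic treatment is a separate matter.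

The rule, applied to this pair, misses by 0.3 kcal/mol, within the 1.0 kcal/mol allowed; the 3-cyanophenyl member stays the lower member, in electronic energy and in free energy.

How often such an estimate holds was counted on some computed cases of the class; for further cases it may hold less often.

A basis as small as def2-SVP describes oxidised sulfur poorly. The electronic reaction energies are better taken from ωB97M-V/def2-TZVP, which on the same geometries gives -48.3 kcal/mol for the trimethylsilyl member and -53.1 kcal/mol for the 3-cyanophenyl member.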